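Start with what sits on the reacting atoms. In `Cl[C:9]#[N+:3][O-:5]` the carbon C9 carries a chlorine and is tied to N3, which bears the negatively charged oxygen O5. In `CC/[CH:1]=[CH:6]\C` the two alkene carbons each carry one alkyl group, an ethyl on C1 and a methyl on C6, on the same side of the double bond. The product `CC[C@@H:1]1[C:9](Cl)=[N:3][O:5][C@@H:6]1C` is a ring of five atoms. The new bonds that form are C9-C1 and O5-C6, while C1-C6 drops to a single bond and C9-N3 drops from a triple to a double bond.

From the structures, the forecaster reasoned that the step should give off much energy, since two pi bonds would be traded for two sigma bonds. It expected the two neighbouring alkyl groups on the new ring to take something off that gain. For the barrier, the forecaster thought the chlorine would help the dipole meet a dialkyl alkene. It also expected an internal cis alkene to react more sluggishly than a terminal one, because both carbons would have to bend their substituents away.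

Before any number, the convention: energies are given in electronic energy at ωB97M-V/def2-TZVP//B3LYP-D3(BJ)/def2-SVP in the gas phase, unless something else is named, and a barrier is counted from the separated molecules. For this saddle point the calculation gives a barrier in electronic energy above the separated molecules at ωB97M-V/def2-TZVP//B3LYP-D3(BJ)/def2-SVP in the gas phase that comes to 9.1 kcal/mol. On the height of the climb, the blind forecast of 15.0 kcal/mol for the barrier in electronic energy above the separated molecules at ωB97M-V/def2-TZVP//B3LYP-D3(BJ)/def2-SVP in the gas phase lies 5.9 kcal/mol over the calculated value. The product side comes with a reaction energy of -63.0 kcal/mol in electronic energy between the separate, relaxed molecules of the two sides at ωB97M-V/def2-TZVP//B3LYP-D3(BJ)/def2-SVP in the gas phase. The blind forecast of -44.0 kcal/mol for the reaction energy in electronic energy between the separate, relaxed molecules of the two sides at ωB97M-V/def2-TZVP//B3LYP-D3(BJ)/def2-SVP in the gas phase lies 19.0 kcal/mol over the calculated value.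

The same saddle point can be quoted in other kinds of energy. With the vibrations in their ground state, going from electronic energy to electronic energy with zero-point energy at B3LYP-D3(BJ)/def2-SVP in the gas phase moves the barrier, counted from the separated molecules, by 0.8 kcal/mol, which counts as about the same. One step on, going from electronic energy to enthalpy at B3LYP-D3(BJ)/def2-SVP in the gas phase moves the barrier, counted from the separated molecules, by 0.1 kcal/mol, which counts as about the same. The free energy is another matter: going from electronic energy to free energy (harmonic, 1 atm) at B3LYP-D3(BJ)/def2-SVP in the gas phase raises the barrier, counted from the separated molecules, by 14.4 kcal/mol. With the softest vibrations handled differently, the result is a barrier in free energy (low modes after Grimme, 1 atm) above the separated molecules at ωB97M-V/def2-TZVP//B3LYP-D3(BJ)/def2-SVP in the gas phase that comes to 22.3 kcal/mol. The standard state of a free energy for dissolved species is a fixed reference concentration of one mole per litre for every species, in place of the reference pressure used for a gas. Quoted on that footing, the computed value is a barrier in free energy (harmonic, 1 M) above the separated molecules at ωB97M-V/def2-TZVP//B3LYP-D3(BJ)/def2-SVP in the gas phase that comes to 21.5 kcal/mol.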